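How high is the barrier for an aryl radical carbon to bond to the inner alkene carbon of its own allyl group? The step is drawn as `c1(cc(C(F)(F)F)cc(C(F)(F)F)c1)C(=O)N(C[CH:4]=[CH2:1])c1ccc(c([c:3]1)OCc1cc(ccc1OC)OC)S(=O)(N)=O>>[C@@H:4]1([CH2:1])CN(C(=O)c2cc(cc(c2)C(F)(F)F)C(F)(F)F)c2ccc(c(OCc3c(ccc(c3)OC)OC)[c:3]12)S(=O)(N)=O`. Read left to right, the step is a five-membered ring closure by an aryl radical onto an allyl group. In the reactant, C3 is the ring carbon that bears the unpaired electron. It stands between the ring carbon that carries the nitrogen and the ring carbon that carries the ether oxygen, and a sulfonamide group occupies the next ring position beyond the ether oxygen. The nitrogen bears the allyl group and a benzoyl group with two trifluoromethyl groups. C4 is the inner alkene carbon of the allyl group, and C1 is its terminal methylene. One bond forms, C4-C3, and C1-C4 turns into a single bond. The new ring holds five atoms: C3, C4, the methylene next to nitrogen, the nitrogen and the ring carbon bearing it. In the product, C1 stays outside this ring and bears the unpaired electron. How long are the two bonds at the saddle point? The computed structure shows a C4-C3 length of 2.32 Å at the saddle and C1-C4 at 1.34 Å at the saddle. For comparison with the alkene bond, the calculation places C1-C4 at 1.33 Å at the reactant end of the path and C1-C4 at 1.49 Å at the product end. The new bond appears as C4-C3 at 1.53 Å at the product end of the path. What does the closure cost? For the energies, gas-phase electronic energy is meant, measured from the path's first minimum. Both energies and geometries were produced by a neural network potential named OrbMol v2. The closure has a 1.5 kcal/mol barrier. And how do the two sides of the step compare? The calculation gives a reaction energy of -35.4 kcal/mol, between the minima at either end. The path started from one starting conformer. The potential aims to copy ωB97M-V with def2-TZVPD.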